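Start with what is drawn. The reactant `C[CH2:5][CH:2](C)[NH:7][NH:8]N` is a chain of three nitrogens hung on a secondary carbon. C2 carries a methyl group, the ethyl group that begins at C5, one hydrogen, and the nitrogen N7. N7 is bonded to N8, and N8 carries the hydrogen H8 and a terminal amino group. C5 is a methylene carbon with a methyl group of its own. The products are `CC` and `C[CH-:2]/[NH+:7]=[N:8]/N`, the second drawn with a formal negative charge on C2 and a formal positive charge on N7.

Comparing the two sides gives the bond changes. C2-C5 breaks. N8-H8 breaks. C5-H8 forms, and this sends the ethyl group away as ethane. H8 has to cross from N8 to C5 while C5 lets go of C2.

What would one expect without a calculation? The forecaster reasoned that cutting a bond between two saturated carbons would be the costly part of the step. It thought that the bond from nitrogen to hydrogen would be the weaker and more polar one. The forecaster judged the charged fragment to be a costly product, and it expected a transition state that would sit late on the path. The forecaster pictured the carbon-carbon bond stretching first, so that negative character would build on C5. That carbon was then expected to pull H8 off N8 in a second phase, which would give two stages through a single transition state. The methyl groups were thought to help somewhat, and the forecaster concluded that a high barrier would remain.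

Now to the computed path, with two conventions set down at the outset. For the energies, the level is B3LYP-D3(BJ)/def2-SVP in the gas phase and the energies are given in electronic energy, unless something else is named; a barrier is counted from the minimum at the reactant end of the path. For the bonds, the bond orders are of Wiberg's kind, in the IAO basis and the charges are IAO charges.

The place to look at the reactant end is the distance between H8 and C5, alongside the stretch in the bond to the ethyl group: at 1% of the stretch of the path in which the bonds change the electronic energy at B3LYP-D3(BJ)/def2-SVP in the gas phase is 24.7 kcal/mol above the minimum at the reactant end of the path, with C5-H8 at 2.04 Å (bond order 0.02), C2-C5 at 1.84 Å (0.88), N8-H8 at 1.03 Å (0.89).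

Where does the top of the path lie? By the calculation, the transition state lies at 61% of the stretch of the path in which the bonds change. The structure there deserves a look at all three bonds: at 61% of the stretch of the path in which the bonds change the electronic energy at B3LYP-D3(BJ)/def2-SVP in the gas phase is 60.7 kcal/mol above the minimum at the reactant end of the path, with C5-H8 at 1.51 Å (bond order 0.36), C2-C5 at 2.47 Å (0.35), N8-H8 at 1.21 Å (0.57). Two comparisons can be made at this geometry: at the transition state, C2-C5 is further along than C5-H8, and at the transition state, C2-C5 is further along than N8-H8.

The climb comes out as a barrier in electronic energy above the minimum at the reactant end of the path at B3LYP-D3(BJ)/def2-SVP in the gas phase that comes to 60.7 kcal/mol. Single points on the same geometries give a barrier in electronic energy above the minimum at the reactant end of the path at ωB97M-V/def2-TZVP//B3LYP-D3(BJ)/def2-SVP in the gas phase that comes to 67.9 kcal/mol. On the height, the blind forecast of 62.0 kcal/mol for the barrier in electronic energy above the minimum at the reactant end of the path at B3LYP-D3(BJ)/def2-SVP in the gas phase came out 1.3 kcal/mol too high, which counts as a hit.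

As for the location of the top, the blind forecast that the transition state would be late does not hold: judged by how far the bond changes have come, the transition state is central.

Next, how do the three bonds share the path? For the carbon-carbon bond, C2-C5 is half changed at 53% of the stretch of the path in which the bonds change. For the two bonds to H8, C5-H8 is half changed at 64% of that stretch, and N8-H8 is half changed at 64% of that stretch. The sequence: the blind forecast that C2-C5 would change before C5-H8 along the path has the numbers leaning its way: they put C2-C5 ahead, though not by enough on every measure for a firm call. The forecast that the path would run in two stages does not hold: the path runs in one stage.

What remains is the product end, where ethane and the nitrogen fragment are the things to inspect: at 99% of the stretch of the path in which the bonds change the electronic energy at B3LYP-D3(BJ)/def2-SVP in the gas phase is 32.1 kcal/mol above the minimum at the reactant end of the path, with C5-H8 at 1.09 Å (bond order 0.88), C2-C5 at 2.79 Å (0.02), N8-H8 at 1.79 Å (0.07).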